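Study notes, reactant end of the path: every bond still stands as drawn on the left. The step in full is `FC(F)[C:9]#[N+:1][N-:4]c1ccccc1.[CH2:8]=[O:6]>>FC(F)[C:9]1=[N:1][N:4](c2ccccc2)[CH2:8][O:6]1`. The step drawn here, read from left to right, is a 1,3-dipolar cycloaddition of a nitrile imine to a carbonyl group.

Reading the left side atom by atom. C9 carries the difluoromethyl group and is drawn triple-bonded to N1. N1 holds the formal plus charge and is joined to N4. N4 holds the formal minus charge and carries the phenyl ring. The reacting chain of this partner is C9, N1, N4. The other partner is just C8, with two hydrogens, double-bonded to O6.

Now the right side. C9 is joined to O6 and N4 is joined to C8, so two bonds form: C9-O6 and N4-C8. These new bonds close a five-membered ring of C9, N1, N4, C8 and O6. C9-N1 is drawn double there, and the formal charges are gone. O6-C8 drops to a single bond. The phenyl ring stays on N4, the difluoromethyl group stays on C9, and C8 is now a methylene link between N4 and O6.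

The drawing settles the connections. A height and a place on the path are still open. The conventions for these notes come next. Energies are given in electronic energy at B3LYP-D3(BJ)/def2-SVP in the gas phase and a barrier is counted from the complex of the two partners, unless something else is named. By bond order is meant the Wiberg bond order in the IAO basis.

How high is the climb to the transition state? The climb comes out as a barrier of 9.4 kcal/mol above the complex of the two partners, in electronic energy at B3LYP-D3(BJ)/def2-SVP in the gas phase. Right beside it stands a barrier of 10.1 kcal/mol above the complex of the two partners, in electronic energy at ωB97M-V/def2-TZVP//B3LYP-D3(BJ)/def2-SVP in the gas phase.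

Where on the path does the transition state lie? The transition state is reached at 43% of the stretch of the path in which the bonds change.

How far have the two forming bonds changed at that point? At the transition state the two forming bonds stand, on average, at 26% of their change in bond order; under 40% counts as early and over 60% as late, so it is early; the per cent of the stretch measures something else, the place on the way. Along the path the bonds change in one stage.

The atom pairs to watch along the path are C9 with O6 and N4 with C8. For these pairs, the point at 50% of the stretch of the path in which the bonds change has an electronic energy at B3LYP-D3(BJ)/def2-SVP in the gas phase of 8.8 kcal/mol above the complex of the two partners, with 2.00 Å for C9-O6 (bond order 0.32), 2.10 Å for N4-C8 (0.39).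

Next, the same look at O6 on C9 and at C8 on N4. There, the point at 98% of that stretch has an energy of -33.4 kcal/mol, with 1.42 Å for C9-O6 (bond order 0.98), 1.58 Å for N4-C8 (0.92).

From the point at 98% of that stretch the energy has 13.5 kcal/mol yet to fall to the minimum at the product end of the path. The step as drawn has a reaction energy that comes to -46.9 kcal/mol between the minima at the two ends of the path, in electronic energy at B3LYP-D3(BJ)/def2-SVP in the gas phase.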